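Student: How high is the barrier when `[H]/N=C\C(C)C(=O)/N=N\[H]` gives up dinitrogen, and what does the transition state look like?

Tutor: Let us begin where somebody begins who has only the drawings. The forecaster thought of a fragmentation that would expel dinitrogen while the carbon skeleton rearranges in the same motion. Before I retell the rest, look at the labelled reaction yourself: `[H]/N=[CH:8]\[CH:9](C)[C:3](=[O:1])/[N:10]=[N:4]\[H]>>[H]/N=[CH:8]\[C:3]([OH:1])=[CH:9]/C.[N:4]#[N:10]`. The carbonyl carbon C3 carries the diazene unit through N10, and the far nitrogen N4 carries H4. On the other side of C3 stands C9, which bears a methyl group and the imine carbon C8. In the products, `[H]/N=[CH:8]\[C:3]([OH:1])=[CH:9]/C` and `[N:4]#[N:10]`, the two nitrogen atoms have left. C3-N10 breaks and N4-H4 breaks. O1-H4 forms, which turns the carbonyl oxygen into a hydroxyl group. The imine carbon changes its place: C9-C8 breaks and C3-C8 forms. C9-C3 rises to a double bond, N4-N10 rises to a triple bond, and C3-O1 drops to a single bond.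

Now the reasoning toward the guesses. The forecaster reasoned that a migrating carbon group would need a deficient centre to move toward, and that C3 would become deficient only as N10 departs. It reasoned that the hydrogen would have to travel across to the oxygen during the same event. To the forecaster, packing all of this into one transition structure should force a bridged arrangement with C8 partway between C9 and C3. It expected such a combination of carbon migration and hydrogen transfer to cost more than a plain fragmentation of the retro-ene kind, and that set its guess for the barrier. For the geometry, the forecaster expected the bond from C3 to N10 to be stretched but not yet gone, since the loss of dinitrogen should be completed only beyond the transition state. It expected the bond from C9 to C8 to be stretched further still, as would suit a bridging group. The forecaster judged that the pull of dinitrogen loss would be offset by a slowly developing migration, so it guessed a central transition state.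

Now to the calculation, beginning with geometry. The departing nitrogen starts with C3-N10 at 1.51 Å at the reactant end of the path, and the optimised saddle point has C3-N10 at 1.84 Å at the transition state. On this length, the forecast of 1.95 Å for C3-N10 came out 0.11 Å too long, which counts as a hit. The migrating carbon starts with C9-C8 at 1.53 Å at the reactant end of the path, and the saddle point shows C9-C8 at 2.21 Å at the transition state. The forecast of 2.05 Å for C9-C8 came out 0.16 Å too short. The bond that C8 is making stands as C3-C8 at 1.80 Å, while the hydrogen is found with N4-H4 at 1.10 Å and O1-H4 at 1.68 Å.

Lengths alone do not tell how far each bond has come, and for that we need bond orders. A word on definitions: charges are IAO charges and bond orders are Wiberg bond orders in the IAO basis, at B3LYP-D3(BJ)/def2-SVP. For the migration, C9-C8 has covered 74% of the way to its product bond order at the transition state, and C3-C8 has covered 46% of the way to its product bond order. For the nitrogen, C3-N10 has covered 41% of the way to its product bond order. The hydrogen transfer is the remaining part: N4-H4 has covered 15% of the way to its product bond order, and O1-H4 has covered 13% of the way to its product bond order. Over the whole set, on average the several forming and breaking bonds stand at 38% of their change in bond order. As to where the saddle point lies on the path, the blind forecast that the transition state would be central does not hold: this is an early transition state.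

The sequence can be stated too: along the path C9-C8 changes before C3-C8, and along the path N4-H4 and O1-H4 change together. The structure is a true saddle point with a single imaginary frequency of 586i cm-1.

That leaves your first question, the height. The convention comes ahead of the energies: the level is ωB97M-V/def2-TZVP//B3LYP-D3(BJ)/def2-SVP in the gas phase and the energies are given in electronic energy, unless something else is named; a barrier is counted from the minimum at the reactant end of the path. Across the whole step the calculation finds a reaction energy in electronic energy between the minima at the two ends of the path at ωB97M-V/def2-TZVP//B3LYP-D3(BJ)/def2-SVP in the gas phase that comes to -43.9 kcal/mol. The climb to the saddle point comes out as a barrier of 62.9 kcal/mol in electronic energy above the minimum at the reactant end of the path at ωB97M-V/def2-TZVP//B3LYP-D3(BJ)/def2-SVP in the gas phase. Set against that number, the blind forecast of 42.0 kcal/mol for the barrier in electronic energy above the minimum at the reactant end of the path at ωB97M-V/def2-TZVP//B3LYP-D3(BJ)/def2-SVP in the gas phase came out 20.9 kcal/mol too low.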